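The forecaster saw the structures, the bonds that change, the level and the medium. It saw no number of the calculation. I start from the same place and write the step down: `[CH2:7]=[S+:4][O-:5].O=C(c1ccco1)[CH:8]=[CH2:9]>>O=C(c1ccco1)[C@H:8]1[O:5][S:4][CH2:7][CH2:9]1`.

As drawn, from left to right, this step is a 1,3-dipolar cycloaddition of a sulfine (a thiocarbonyl oxide) to an alkene.

Partner A is `[CH2:7]=[S+:4][O-:5]`, which bears S4, O5 and C7, and partner B is `[CH2:9]=[CH:8]C(=O)c1ccco1`, which bears C8 and C9.

I read partner A. C7 is double-bonded to S4, and S4 carries O5. The formal plus stands on S4, the formal minus on O5. Now partner B. C9 is the terminal carbon of the double bond. C8 is the inner carbon, and it bears the ketone carbonyl, whose other side is the furan ring. Next the product. O5 is now bonded to C8, and C7 to C9. I count the ring as drawn: O5, S4, C7, C9, C8, five atoms. Two bonds form, C7-C9 and O5-C8. C7-S4 drops to a single bond, and C9-C8 drops to a single bond too. That much is plain from the drawing.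

Now the forecaster's line of thought, in short. The forecaster reasoned that the ketone carbonyl would draw electron density away from C9. It reasoned that C7 would be the nucleophilic end and would attack there. It expected O5 to close onto C8. The forecaster expected the carbon-carbon bond to be the advanced one and the oxygen-carbon bond to be clearly longer. It argued that the electron-poor alkene should keep the barrier down. It expected the two new sigma bonds to make the step strongly exothermic. The forecaster concluded that the transition state should be early, with both new bonds still long.

I turn to the calculation and go one item at a time. Geometry comes before energy. The saddle point is endo, with the ketone carbonyl s-trans to the reacting C9-C8 double bond, and its reacting atoms form a ring of five atoms.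

I begin with the new carbon-carbon bond. The optimised structure has C7-C9 at 2.12 Å at the transition state. The forecast of 2.15 Å for C7-C9 was 0.03 Å too long, which counts as a hit. For scale, I take C7-C9 at 1.53 Å at the product end of the path.

Which bond comes up next? The oxygen-carbon one. At the saddle point I read O5-C8 at 2.37 Å at the transition state. The forecast of 2.50 Å for O5-C8 was 0.13 Å too long, which counts as a hit. Its yardstick is O5-C8 at 1.42 Å at the product end of the path.

Lengths are one gauge, and I want a second. The charges are IAO charges and the bond orders are of Wiberg's kind, in the IAO basis, at B3LYP-D3(BJ)/def2-SVP. The new bonds stand at a C7-C9 bond order of 0.44 at the transition state and an O5-C8 bond order of 0.22. The old bonds of the two partners show a C7-S4 bond order of 1.33, a C9-C8 bond order of 1.50 and an S4-O5 bond order of 1.21.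

How far along the path is this point? C7-C9 has made 43% of its change in bond order, and O5-C8 has made 22% of its change in bond order. On average the two forming bonds stand at 33% of their change in bond order. The blind forecast that the transition state would be early holds: the transition state is early.

I note the sequence next. Along the path C7-C9 changes before O5-C8. Along the path the bonds change in one stage.

Then the frontier orbitals of the separate partners. Partner A has the HOMO of partner A at -7.3 eV at B3LYP-D3(BJ)/def2-SVP and the LUMO of partner A at -2.3 eV at B3LYP-D3(BJ)/def2-SVP. Partner B has the HOMO of partner B at -6.8 eV at B3LYP-D3(BJ)/def2-SVP and the LUMO of partner B at -2.1 eV at B3LYP-D3(BJ)/def2-SVP. Which pairing of orbitals stands closer? The gap from the HOMO of partner A to the LUMO of partner B at B3LYP-D3(BJ)/def2-SVP, 5.2 eV, is larger than the gap from the HOMO of partner B to the LUMO of partner A at B3LYP-D3(BJ)/def2-SVP, 4.5 eV.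

Now the energy. Barriers are counted from the separated molecules; unless something else is named they are given in electronic energy, in the gas phase, at ωB97M-V/def2-TZVP//B3LYP-D3(BJ)/def2-SVP. I take the two ends of the step before the climb between them. For those ends the calculation gives a reaction energy in electronic energy between the separate, relaxed molecules of the two sides at ωB97M-V/def2-TZVP//B3LYP-D3(BJ)/def2-SVP in the gas phase that comes to -35.4 kcal/mol.

What does each partner pay to reach the saddle point? The electronic distortion energy of partner B at B3LYP-D3(BJ)/def2-SVP in the gas phase, 8.4 kcal/mol, is smaller than that of partner A, 13.0 kcal/mol. I put the parts of the climb in one line. The 13.0 kcal/mol of electronic energy to distort partner A, the 8.4 kcal/mol of electronic energy to distort partner B and the electronic interaction energy of -13.4 kcal/mol between them add up to the barrier of 8.0 kcal/mol in electronic energy above the separated molecules at B3LYP-D3(BJ)/def2-SVP in the gas phase.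

I try a continuum medium on that climb. Going from the gas phase to the SMD (solvation model based on density) continuum model of toluene at B3LYP-D3(BJ)/def2-SVP, in electronic energy, moves the barrier, counted from the separated molecules, by 0.5 kcal/mol, which counts as about the same. Going from the gas phase to the SMD (solvation model based on density) continuum model of acetonitrile at B3LYP-D3(BJ)/def2-SVP, in electronic energy, lowers the barrier, counted from the separated molecules, by 1.4 kcal/mol.

Last, I leave the geometries alone and change the method of the energy. With the saddle point and the minima on both sides kept as optimised at B3LYP-D3(BJ)/def2-SVP, the barrier in electronic energy above the separated molecules in the gas phase comes to 8.0 kcal/mol at B3LYP-D3(BJ)/def2-SVP, 16.4 kcal/mol at B3LYP/6-31G(d), 14.7 kcal/mol at PBE0-D3(BJ)/def2-TZVP, 14.2 kcal/mol at ωB97X-D/def2-SVP and 19.7 kcal/mol at ωB97M-V/def2-TZVP. The blind forecast of 13.0 kcal/mol for the barrier in electronic energy above the separated molecules at ωB97M-V/def2-TZVP//B3LYP-D3(BJ)/def2-SVP in the gas phase was 6.7 kcal/mol too low.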